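The acetyl group of the nitrile oxide `CC(=O)[C:6]#[N+:3][O-:9]` is bonded through its carbonyl carbon to C6, which is triply bonded to N3; N3 carries a positive formal charge and the O9 attached to it a negative one. In the alkyne `C[C:8]#[C:5]C(C)C`, the triple bond C8-C5 has a methyl group on C8 and an isopropyl group on C5. Drawn with labels on the reacting atoms, the reaction is `CC(=O)[C:6]#[N+:3][O-:9].CC(C)[C:5]#[C:8]C>>CC(=O)[c:6]1[n:3][o:9][c:5](C(C)C)[c:8]1C`. The step drawn here, read from left to right, is a 1,3-dipolar cycloaddition of a nitrile oxide to an alkyne. Two bonds form: C6-C8 links the acetyl-bearing carbon to the methyl-bearing carbon, and O9-C5 links the oxygen to the isopropyl-bearing carbon. C6-N3 and C8-C5, each triple in its reactant, are drawn as ring bonds in the product `CC(=O)[c:6]1[n:3][o:9][c:5](C(C)C)[c:8]1C`, an isoxazole, and the formal charges on N3 and O9 are gone. This five-membered ring consists of C6, N3, O9, C5 and C8, and all three of its carbons bear a substituent. The zero of every barrier is the separated molecules; all barriers rest on electronic energies from B3LYP-D3(BJ)/def2-SVP; nothing was optimised in a solvent model: the gas-phase geometries are kept, and the energy in such a model is computed on them as they are. For this step a barrier of 8.7 kcal/mol in the gas phase stands beside one of 11.5 kcal/mol in a conductor-like polarizable continuum model of acetonitrile; the shift with the change of medium is +2.8 kcal/mol. In the class as counted, 285 steps, this change of medium moves the barrier by +2.0 kcal/mol in the median; +1.1 kcal/mol to +2.9 kcal/mol covers eight of ten steps; this step belongs to those counted and lies within that span. Should a further step of the class come up, add 2.0 kcal/mol to its barrier in the gas phase to estimate the one in the conductor-like model of acetonitrile, in most cases within 0.9 kcal/mol, the farthest that the span runs from its median; the margin takes up the spread of the shift: how near a continuum model comes to a real solvent is another matter. Taking this step as the case, 8.7 kcal/mol plus 2.0 kcal/mol is 10.7 kcal/mol, while the conductor-like model of acetonitrile gives 11.5 kcal/mol, a distance of 0.8 kcal/mol, inside the margin; without the 2.0 kcal/mol of the rule the gap is 2.8 kcal/mol.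

How often such an estimate holds was counted on some computed cases of the class; for further cases it may hold less often.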